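`C[N+:3](=[CH2:9])[N-:4]C(=O)c1ccccc1.[CH:8]#[CH:5]>>C[N:3]1[CH2:9][CH:8]=[CH:5][N:4]1C(=O)c1ccccc1`

`C[N+:3](=[CH2:9])[N-:4]C(=O)C(F)(F)F.[CH:8]#[CH:5]>>C[N:3]1[CH2:9][CH:8]=[CH:5][N:4]1C(=O)C(F)(F)F`

The pair shown is made of two reactions of a single class: each time, from left to right as drawn, a 1,3-dipolar cycloaddition of an azomethine imine to an alkyne.

The phenyl member and the trifluoromethyl member share the same partner on the left, acetylene, with C8 triple-bonded to C5. They also share the same reacting chain in the azomethine imine: a methylene carbon, C9, double-bonded to N3, which carries a methyl group and the positive charge; N3 is bonded to N4, which carries the negative charge and an acyl group. On the right-hand side of each reaction stands one molecule, with a five-membered ring made of N3, C9, C8, C5 and N4. That ring has two new bonds that the left-hand side lacks: C9-C8 and N4-C5. The double bond C9-N3 drops to a single bond, and the triple bond C8-C5 drops to a double bond. Both formal charges are gone. The one swap is on the carbonyl carbon of the acyl group: a phenyl ring in the phenyl member, a trifluoromethyl group in the trifluoromethyl member. That carbonyl carbon is bonded to N4 on both sides of each reaction and stands between N4 and the changed group, which sits two bonds away from N4.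

Only the kind of energy changes; level and medium stay B3LYP-D3(BJ)/def2-SVP and the gas phase; the same structures, optimised at B3LYP-D3(BJ)/def2-SVP, are used for both kinds of energy, and the harmonic frequencies come from that level; lower means further towards the negative; at 1.0 kcal/mol or less apart, two reaction energies are too close to call; right-hand side less left-hand side, taken between the separate, relaxed molecules of the two sides: that is either member's reaction energy; each free energy is that of ideal gases at 1 atm and 298.15 K; two molecules end as one in both reactions: translation and rotation are given up for vibration, a loss of entropy that the free energy counts and the electronic energy does not.

In electronic energy, -63.0 kcal/mol is computed as the reaction energy of the phenyl member, -62.8 kcal/mol as that of the trifluoromethyl member; the two differ by 0.2 kcal/mol: too close to call.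

In free energy the phenyl member shows a reaction energy of -47.2 kcal/mol, the trifluoromethyl member one of -45.8 kcal/mol; the phenyl member's reaction energy is the lower of the two, by 1.4 kcal/mol.

The difference, the trifluoromethyl member's reaction energy less the phenyl member's, is what a formal exchange would cost or give: the trifluoromethyl member's reaction forwards together with the phenyl member's backwards.

Between electronic energy and free energy the shifts in reaction energy are +15.8 kcal/mol for the phenyl member, +17.0 kcal/mol for the trifluoromethyl member; that takes the difference from +0.2 kcal/mol to +1.4 kcal/mol: a change of 1.2 kcal/mol.

The count for this class covers 79 pairs built from 92 reactions: a pair's difference changes by a median of 0.7 kcal/mol, against 17.6 kcal/mol for a reaction energy alone, both as sizes; in eight pairs out of ten the change is 1.1 kcal/mol or less; of 55 pairs with a lower member in electronic energy, that member is still the lower in free energy in 54, the other one in none, and the call is too close in 1; this pair is one of the pairs counted for the class.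

For a pair of the class that was not counted, the difference in free energy can be put equal to the one in electronic energy, a rule that is off by 1.1 kcal/mol or less eight times out of ten; the ranking is kept in 54 of 55 ranked pairs; one reaction energy alone shifts by 17.6 kcal/mol in the median, at least double the 0.7 kcal/mol of a difference; what is measured is the change of the kind of energy, not the error of the harmonic treatment.

This pair's own difference changes by 1.2 kcal/mol between the two settings, outside the rule's 1.1 kcal/mol; and a ranking is possible in free energy (the phenyl member lower) but not in electronic energy.

How often such an estimate holds was counted on some computed cases of the class; for further cases it may hold less often.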